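On seeing `O1[C@@H](Cn2cc(nn2)[C@@H]([OH:7])c2ccc([N+]([O-])=O)cc2)COC1(C)C.[C:8](=O)(C(C)C)[n+:1]1ccc(N2CCCC2)cc1.O=C(C)[O-:5]>>C1(C)(C)O[C@H](CO1)Cn1cc([C@@H]([O:7][C:8](C(C)C)=O)c2ccc([N+](=O)[O-])cc2)nn1.C([OH:5])(C)=O.c1[n:1]ccc(c1)N1CCCC1`, the forecaster reasoned that a strongly electrophilic acylpyridinium would meet a secondary alcohol with acetate acting as a general base. The forecaster saw the drawings, the changing bonds, the method and the questions, and no number. As drawn, the step is an acyl transfer from an acyl pyridinium ion to an alcohol, with a carboxylate taking the proton. In the drawing, C8 is the carbonyl carbon of the isobutyryl group and is bonded to N1, the ring nitrogen with the formal positive charge. O7 is the hydroxyl oxygen on the carbon that joins the nitrophenyl ring to the triazole ring, and H7 is its hydrogen. O5 is the acetate oxygen with the formal negative charge. O7-C8 forms and C8-N1 breaks, while O7-H7 breaks and H7-O5 forms.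

In the gas phase, the forecaster pictured the reactants as a tightly bound ion pair, with acetate lying against the hydroxyl group and close to the cationic ring. Such a pair should raise the barrier, because charge would have to be reorganised from it. Acetate was thought to enhance the nucleophilicity of O7 strongly as H7 moved toward O5. The nitrophenyl and triazolyl groups were expected to make the alcohol more acidic. That should ease the proton transfer but leave O7 a somewhat weaker nucleophile. The forecaster then guessed a barrier from these opposing effects.

At the transition state, H7 was expected to sit largely on acetate, giving O7 substantial alkoxide character. The forecaster reasoned that C8-N1 would be stretched beyond its normal length because the electron-rich pyrrolidinopyridine should be a good leaving group. The tetrahedral centre was expected to barely hold that group. O7-C8 should be partly formed and considerably longer than a finished ester bond. The forecaster expected the two bonds to be close in length, with O7-C8 slightly the longer.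

Behind the energies and structures stands a neural network potential, OrbMol v2. The potential was built to copy ωB97M-V/def2-TZVPD. A small network taught on similar steps at the potential's target DFT level corrected the electronic energies. Barriers count from the minimum on the reactant side, as gas-phase electronic energy; at the start of the path the molecules form one complex. For this step, the calculation returns a barrier of 6.6 kcal/mol. The blind guess of 12.0 kcal/mol for the barrier lies 5.4 kcal/mol over the calculated value. Next comes an energy change of -12.8 kcal/mol from start to end of the path, where the products lie together as one complex. The start is one located arrangement of the partners, in one conformer, which need not be the lowest.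

The proton is the first matter of geometry: the optimised structures show O7-H7 of length 1.01 Å at the start of the path and O7-H7 measuring 1.38 Å at the saddle point. Its partner on the acetate shows H7-O5 measuring 1.09 Å at the transition state and H7-O5 measuring 0.98 Å at the product end. Bond orders are Wiberg values, from GFN2-xTB. On this measure the proton's two bonds stand at an O7-H7 bond order of 0.22 at the saddle point and an H7-O5 bond order of 0.60. The two bonds at the carbonyl carbon stand at an O7-C8 bond order of 0.30 and a C8-N1 bond order of 0.83.

The incoming oxygen shows an O7-C8 distance of 2.01 Å in the transition state. The forecast of 1.75 Å for O7-C8 is 0.26 Å shorter than the calculated value. The ester linkage shows an O7-C8 distance of 1.37 Å at the path's end. The bond to N1 shows a C8-N1 distance of 1.48 Å at the reactant end and C8-N1 measuring 1.53 Å in the transition structure. The guess of 1.70 Å for C8-N1 is 0.17 Å longer than the calculated value. Electronic energies include no zero-point energy, and a hydrogen moves in this step. At the end of this path the pyridine has left the carbon; a shallow tetrahedral adduct on the way is not ruled out at the reference level.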